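Two chlorines on one carbon, a methyl group at one end of a triple bond, a dimethoxymethyl group at the other: that is what you can read off this reaction as drawn, `[Cl:8][C:5][Cl:1].COC(OC)[C:6]#[C:3]C>>COC(OC)[C:6]1=[C:3](C)[C@@:5]1([Cl:8])[Cl:1]`. The step drawn here, read from left to right, is an addition of a singlet carbene to an alkyne (a cyclopropene forms).

What are the molecules on the left? One is the carbene: its carbon, C5, carries Cl1 and Cl8, has just two bonds and bears no formal charge. The other is an open-chain alkyne whose triple bond runs between C3 and C6. C3 is the end with the methyl group. C6 is the end with the dimethoxymethyl group, whose central carbon holds two methoxy groups and one hydrogen. What stands on the right? You find a single molecule with a ring of three carbons in it. Which bonds are new? There are two, C5-C3 and C5-C6, and both start from the carbene carbon. Which bonds are gone? As drawn, none breaks. And what about C3-C6? Drawn as a triple bond on the left, it drops to a double bond on the right. Now count the bonds at C5: you get two on the left and four on the right.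

Geometries, harmonic frequencies and energies are all computed at B3LYP-D3(BJ)/def2-SVP in the gas phase; throughout this class two molecules become one; both reaction energies are taken between the separate, relaxed molecules of the two sides, the reactant side's energy being taken off the product side's. This step's reaction energy: -75.4 kcal/mol in electronic energy, -71.9 kcal/mol with zero-point energy; the correction is +3.5 kcal/mol. Zero-point energy is what vibrations hold even at absolute zero; where two molecules join, part of their translation and rotation turns into new vibrations, which add to the product side's zero-point energy. Over all 22,029 computed steps in which two molecules become one, whatever their class, none larger than 28 non-hydrogen atoms, around a median of +4.5 kcal/mol, four in five of the corrections lie from +3.4 kcal/mol to +5.6 kcal/mol; without a class to go by, the estimate is the electronic reaction energy plus 4.5 kcal/mol, give or take 1.1 kcal/mol. That margin comes from the classes counted, most of them cycloadditions, and holds less often outside them. +3.7 kcal/mol is the median correction of 239 counted steps of this one class; four in five of them lie from +3.4 kcal/mol to +3.9 kcal/mol; this step lies inside that range. The class's rule gives a further step's reaction energy with zero-point energy as its electronic reaction energy plus 3.7 kcal/mol, give or take 0.3 kcal/mol, as far as that range reaches from the median; such a margin covers the correction alone and says nothing of how accurate either reaction energy is. On this step the coarser rule gives -70.9 kcal/mol against -71.9 kcal/mol computed: 1.0 kcal/mol apart, inside the coarser rule's margin of 1.1 kcal/mol. The class's rule yields -75.4 kcal/mol plus 3.7 kcal/mol, that is -71.7 kcal/mol, and leaves 0.2 kcal/mol to the computed -71.9 kcal/mol: inside the class's margin of 0.3 kcal/mol; on this step the class's rule is the closer of the two.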